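`[CH:7]#[N+:4][CH2-:8].COC(=O)c1ccc([C:5]#[CH:1])cc1>>COC(=O)c1ccc([C:5]2=[CH:1][CH2:8][N:4]=[CH:7]2)cc1`

`[CH:7]#[N+:4][CH2-:8].Fc1c(F)c(F)c([C:5]#[CH:1])c(F)c1F>>Fc1c(F)c(F)c([C:5]2=[CH:1][CH2:8][N:4]=[CH:7]2)c(F)c1F`

As drawn, from left to right, either reaction is a 1,3-dipolar cycloaddition of a nitrile ylide to an alkyne.

The single change between the two drawings is the aryl group on C5. In the 4-(methoxycarbonyl)phenyl member that group is a benzene ring with a methyl ester para to the alkyne; in the pentafluorophenyl member it is a benzene ring with fluorine on each of its five free positions. The ylide is the same in both: C7 bears a hydrogen, N4 carries the positive charge, and C8 is a methylene end with the negative charge. As drawn, C7 and N4 are joined by a triple bond, N4 and C8 by a single bond. The other partner in each case is a terminal alkyne, with the aryl group on C5, a hydrogen on C1, and a triple bond between them. Two bonds form, C7-C5 and C8-C1, and none breaks as drawn. The changed group stands directly on C5, an atom that gains a bond. Each product is a neutral five-membered ring of four carbons and one nitrogen. Going round it, the atoms run C5, C1, C8, N4, C7 and back to C5. C5-C1 is a double bond in the product, N4 and C7 are also joined by a double bond, C8 is a ring methylene, and the aryl group stays on C5.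

The geometries come from B3LYP-D3(BJ)/def2-SVP for both levels; all barriers here are electronic energies in the gas phase; for either member a barrier is the height above the separated molecules; gaps of 1.0 kcal/mol or less are left uncalled.

The barriers at B3LYP-D3(BJ)/def2-SVP are 6.0 kcal/mol for the 4-(methoxycarbonyl)phenyl member and 4.2 kcal/mol for the pentafluorophenyl member; between the two lies a gap of 1.8 kcal/mol, the pentafluorophenyl member being the lower.

The 4-(methoxycarbonyl)phenyl member comes to a barrier of 7.2 kcal/mol at B3LYP-D3(BJ)/def2-TZVP, the pentafluorophenyl member to one of 5.8 kcal/mol, a gap of 1.4 kcal/mol with the pentafluorophenyl member as the lower.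

From B3LYP-D3(BJ)/def2-SVP to B3LYP-D3(BJ)/def2-TZVP the 4-(methoxycarbonyl)phenyl member's barrier moves by +1.2 kcal/mol and the pentafluorophenyl member's by +1.6 kcal/mol: the gap (the pentafluorophenyl member's barrier less the 4-(methoxycarbonyl)phenyl member's) goes from -1.8 kcal/mol to -1.4 kcal/mol and so moves by 0.4 kcal/mol.

Taking the counted pairs of the class together, 136 pairs of 153 reactions, the median size of a barrier's move is 1.6 kcal/mol, that of a gap's move 0.3 kcal/mol; 0.6 kcal/mol or less holds for eight of ten gaps; where the gap is called at B3LYP-D3(BJ)/def2-SVP, in 99 pairs, the order holds at B3LYP-D3(BJ)/def2-TZVP in 87, turns in none and is too close to call in 12; the count holds this pair too.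

For a further pair of this class, take the gap at B3LYP-D3(BJ)/def2-SVP as the estimate of the gap at B3LYP-D3(BJ)/def2-TZVP, usually to within 0.6 kcal/mol; a single barrier is another matter: its median move, 1.6 kcal/mol, is at least twice the gap's, 0.3 kcal/mol; none of these numbers says how accurate either level is.

Here the gap moves by 0.4 kcal/mol and so lies within the 0.6 kcal/mol that eight of ten keep; and the order stands: the lower barrier is the pentafluorophenyl member's at B3LYP-D3(BJ)/def2-SVP and at B3LYP-D3(BJ)/def2-TZVP.

How often such an estimate holds was counted on some computed cases of the class; for further cases it may hold less often.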